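Start with the drawing: `C[C:1]#[CH:7].Fc1c(F)c(F)c([S:9][OH:5])c(F)c1F>>C[C:1](=[CH2:7])[S@:9](c1c(F)c(F)c(F)c(F)c1F)=[O:5]`. On the left, C1 carries a methyl group and is joined by a triple bond to C7, the terminal carbon, which bears one hydrogen. S9 carries a pentafluorophenyl ring and O5, and O5 carries H5. On the right, C1 holds the methyl group and S9, C7 holds the former H5, C1 and C7 are joined by a double bond, and the S9-O5 bond has gone from single to double. So two bonds must form, C7-H5 and C1-S9, and one must break, O5-H5. The step drawn here, read from left to right, is a syn addition of a sulfenic acid to an alkyne over five centres, giving the vinyl sulfoxide.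

What has to be known before any barrier can be trusted? First, where the structures come from. The saddle point and the minima on both sides were optimised at B3LYP-D3(BJ)/def2-SVP, and every other level named here is a single point on those geometries. How high is the barrier, and how much of that number belongs to the level chosen? Here the level is B3LYP-D3(BJ)/def2-SVP in the gas phase, energies are told in electronic energy and a barrier is measured from the separated molecules, save where something else is named. On that footing the step has a barrier of 10.5 kcal/mol above the separated molecules, in electronic energy at B3LYP-D3(BJ)/def2-SVP in the gas phase.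

Is one number enough? Put the same structures to other levels. The first single point brings a barrier of 16.4 kcal/mol above the separated molecules, in electronic energy at B3LYP/6-31G(d)//B3LYP-D3(BJ)/def2-SVP in the gas phase. Next stands a barrier of 17.4 kcal/mol above the separated molecules, in electronic energy at B3LYP/def2-SVP//B3LYP-D3(BJ)/def2-SVP in the gas phase. Another single point yields a barrier of 8.4 kcal/mol above the separated molecules, in electronic energy at PBE0-D3(BJ)/def2-SVP//B3LYP-D3(BJ)/def2-SVP in the gas phase. Then comes a barrier of 18.0 kcal/mol above the separated molecules, in electronic energy at M06-2X/def2-TZVP//B3LYP-D3(BJ)/def2-SVP in the gas phase. The last of the set has a barrier of 19.3 kcal/mol above the separated molecules, in electronic energy at ωB97X-D/6-311+G(d,p)//B3LYP-D3(BJ)/def2-SVP in the gas phase.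

What of the two ends of the path, the separate reactants against the vinyl sulfoxide? The geometry's own level assigns a reaction energy that comes to -21.5 kcal/mol between the separate, relaxed molecules of the two sides, in electronic energy at B3LYP-D3(BJ)/def2-SVP in the gas phase. The single points, in the same sequence, begin with a reaction energy that comes to -20.0 kcal/mol between the separate, relaxed molecules of the two sides, in electronic energy at B3LYP/6-31G(d)//B3LYP-D3(BJ)/def2-SVP in the gas phase. Next stands a reaction energy that comes to -14.1 kcal/mol between the separate, relaxed molecules of the two sides, in electronic energy at B3LYP/def2-SVP//B3LYP-D3(BJ)/def2-SVP in the gas phase. Another yields a reaction energy that comes to -25.9 kcal/mol between the separate, relaxed molecules of the two sides, in electronic energy at PBE0-D3(BJ)/def2-SVP//B3LYP-D3(BJ)/def2-SVP in the gas phase. Then comes a reaction energy that comes to -22.0 kcal/mol between the separate, relaxed molecules of the two sides, in electronic energy at M06-2X/def2-TZVP//B3LYP-D3(BJ)/def2-SVP in the gas phase. The set closes with a reaction energy that comes to -18.7 kcal/mol between the separate, relaxed molecules of the two sides, in electronic energy at ωB97X-D/6-311+G(d,p)//B3LYP-D3(BJ)/def2-SVP in the gas phase.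

How large is each difference in the barrier, counted against the geometry's own level, and in which direction? For the first single point, going from B3LYP-D3(BJ)/def2-SVP to B3LYP/6-31G(d)//B3LYP-D3(BJ)/def2-SVP, in electronic energy in the gas phase, raises the barrier, counted from the separated molecules, by 5.9 kcal/mol. Next, going from B3LYP-D3(BJ)/def2-SVP to B3LYP/def2-SVP//B3LYP-D3(BJ)/def2-SVP, in electronic energy in the gas phase, raises the barrier, counted from the separated molecules, by 6.9 kcal/mol. Then, going from B3LYP-D3(BJ)/def2-SVP to PBE0-D3(BJ)/def2-SVP//B3LYP-D3(BJ)/def2-SVP, in electronic energy in the gas phase, lowers the barrier, counted from the separated molecules, by 2.1 kcal/mol. In the same way, going from B3LYP-D3(BJ)/def2-SVP to M06-2X/def2-TZVP//B3LYP-D3(BJ)/def2-SVP, in electronic energy in the gas phase, raises the barrier, counted from the separated molecules, by 7.5 kcal/mol. And for the last of the set, going from B3LYP-D3(BJ)/def2-SVP to ωB97X-D/6-311+G(d,p)//B3LYP-D3(BJ)/def2-SVP, in electronic energy in the gas phase, raises the barrier, counted from the separated molecules, by 8.8 kcal/mol.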